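The bonds that have to be made and broken are read from the labelled reaction `CC(C)[C@@H]1[C@@H](C)[C@H:5]2[C:2](=O)[O:9][C@@H:1]1[CH:3]=[CH:4]2>>O=[C:2]=[O:9].CC(C)[C@@H]1[C@@H](C)[CH:5]=[CH:4][CH:3]=[CH:1]1`. The step drawn here, read from left to right, is a retro-Diels-Alder loss of carbon dioxide from the bicyclic adduct of a 2-pyrone and an alkene. Two bonds break, C5-C2 and C1-O9, and none forms between atoms that stand apart in the reactant `CC(C)[C@@H]1[C@@H](C)[C@@H:5]2[CH:4]=[CH:3][C@H:1]1[O:9][C:2]2=O`. This reactant is a bicycle with C1 and C5 as bridgehead carbons and three bridges of two atoms between them: C3 and C4, joined by a double bond; the ester bridge of C2 and O9; and a saturated bridge of two ring carbons. C1 bears one hydrogen and the ester oxygen O9, and its neighbour on the saturated bridge carries an isopropyl group. C5 bears one hydrogen and the carbonyl carbon C2, and its neighbour on that bridge carries a methyl group. O9-C2 rises to a double bond in the fragment `O=[C:2]=[O:9]`, where C2 holds O9 and the carbonyl oxygen. In the six-membered carbocycle of `CC(C)[C@H]1[CH:1]=[CH:3][CH:4]=[CH:5][C@@H]1C`, C5-C4 and C3-C1 each rise to a double bond, and C4-C3 drops to a single bond. The geometries are those optimised in the gas phase, and a solvent model enters by single-point energies on them; each barrier stands above the reactant at its lowest located minimum; all barriers rest on electronic energies from B3LYP-D3(BJ)/def2-SVP. In the gas phase this step's barrier is 31.8 kcal/mol; in a conductor-like polarizable continuum model of toluene it is 30.5 kcal/mol, a shift of -1.3 kcal/mol with the change of medium. Across the 400 steps counted in this class, the shift of the barrier has -0.9 kcal/mol as its median and -1.2 kcal/mol to -0.3 kcal/mol as the span of eight in ten; this step, itself counted, lies below that span. With a further step of the class in view, the barrier in the gas phase less 0.9 kcal/mol serves as the estimate of the one in the conductor-like model of toluene; that estimate has a margin of 0.6 kcal/mol, the farthest that the span runs from its median; such a margin leaves the continuum model's own error aside; at 0.6 kcal/mol the margin is over half of the median's 0.9 kcal/mol: the rule says which way the barrier shifts rather than how far. This step's barrier by the rule is 31.8 kcal/mol less 0.9 kcal/mol, which is 30.9 kcal/mol, and the calculation in the conductor-like model of toluene has 30.5 kcal/mol; the two lie 0.4 kcal/mol apart, inside the margin; the barrier in the gas phase, left as it is, lies 1.3 kcal/mol from the value computed in the conductor-like model of toluene; the margin goes by the span's longer side, so a step past the end that lies nearer the median may still be inside it. This step's gas-phase barrier is better taken from ωB97M-V/def2-TZVP, which on the same geometries gives 39.1 kcal/mol.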